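How high is the barrier for moving the phenyl group from oxygen to nitrogen in `C/[N:6]=[C:7](\CC#N)[O:1][c:3]1ccccc1`, and what does the transition state look like?

The forecaster pictured a concerted shift in which N6, C7, O1 and the migrating C3 would all be bonded at once in a cyclic arrangement. Let us take this slowly and begin with the drawings. On the left, the phenyl carbon C3 is bonded to O1, and O1 is bonded to C7. C7 also carries a cyanomethyl group and a double bond to N6, and N6 bears a methyl group. On the right, N6 holds the methyl group, the phenyl ring and C7. Reading across, C3-N6 forms, C3-O1 breaks, O1-C7 rises to a double bond and C7-N6 drops to a single bond.

The step drawn here, read from left to right, is a Chapman rearrangement.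

Now let us go back to the forecaster's reasoning. The forecaster pictured the lone pair of N6 attacking C3, and C3 would become pyramidal. The forecaster expected negative charge to build in the ring at the transition state. It reasoned that a phenyl ring without electron-withdrawing substituents would stabilise that charge poorly, and the barrier should therefore be high. The cyanomethyl group was thought to help slightly by making the oxygen a better leaving group, but it should not make up for the unactivated ring. The methyl group on N6 was thought to leave the nitrogen a decent nucleophile. The forecaster expected both partial bonds to be long and of similar length, with C3-O1 slightly shorter than C3-N6. It reasoned that the cyclic arrangement would force C3 to sit between O1 and N6. The forecaster judged that this constraint would keep the transition state central even with a much more stable product.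

With those expectations laid out, we can turn to the calculation, one question at a time. Before any energy, we need one convention: unless something else is named, an energy here is an electronic energy at ωB97X-D/def2-TZVP on geometries from B3LYP-D3(BJ)/def2-SVP in the gas phase, and a barrier is counted from the reactant at its lowest located minimum. Between the two sides the calculation finds a reaction energy of -22.6 kcal/mol in electronic energy between the separate, relaxed molecules of the two sides at ωB97X-D/def2-TZVP//B3LYP-D3(BJ)/def2-SVP in the gas phase. The path has a single stage.

The surroundings come next, before the height itself. Going from the gas phase to a conductor-like polarizable continuum model of toluene at B3LYP-D3(BJ)/def2-SVP, in electronic energy, moves the barrier, counted from the reactant at its lowest located minimum, by 0.5 kcal/mol, which counts as about the same. Going from the gas phase to the SMD (solvation model based on density) continuum model of toluene at B3LYP-D3(BJ)/def2-SVP, in electronic energy, lowers the barrier, counted from the reactant at its lowest located minimum, by 1.2 kcal/mol. Going from the gas phase to a conductor-like polarizable continuum model of acetonitrile at B3LYP-D3(BJ)/def2-SVP, in electronic energy, moves the barrier, counted from the reactant at its lowest located minimum, by 0.9 kcal/mol, which counts as about the same. Going from the gas phase to the SMD (solvation model based on density) continuum model of acetonitrile at B3LYP-D3(BJ)/def2-SVP, in electronic energy, lowers the barrier, counted from the reactant at its lowest located minimum, by 1.6 kcal/mol.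

Now for the height of the climb. Keeping the structures of the saddle point and of the minima on both sides as B3LYP-D3(BJ)/def2-SVP gave them, the barrier in electronic energy above the reactant at its lowest located minimum in the gas phase is 42.5 kcal/mol at B3LYP-D3(BJ)/def2-SVP, 41.7 kcal/mol at PBE0-D3(BJ)/def2-SVP, 41.6 kcal/mol at PBE0-D3(BJ)/def2-TZVP, 43.7 kcal/mol at ωB97X-D/6-311+G(d,p) and 44.1 kcal/mol at ωB97X-D/def2-TZVP. The blind forecast of 38.0 kcal/mol for the barrier in electronic energy above the reactant at its lowest located minimum at ωB97X-D/def2-TZVP//B3LYP-D3(BJ)/def2-SVP in the gas phase came out 6.1 kcal/mol too low.

Next, take the two bonds at the migrating carbon, one at a time. On the oxygen side, the path starts from a C3-O1 distance of 1.39 Å at the reactant end of the path. The optimised structure then has a C3-O1 distance of 1.76 Å at the transition state. The forecast of 1.93 Å for C3-O1 came out 0.17 Å too long.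

On the nitrogen side, the same structure has a C3-N6 distance of 1.89 Å. The forecast of 2.02 Å for C3-N6 came out 0.13 Å too long, which counts as a hit. The path ends with a C3-N6 distance of 1.44 Å at the product end of the path.

Lengths give only part of the story, so we also look at how the electrons are shared. The bond orders are of Wiberg's kind, in the IAO basis and the charges are IAO charges, at B3LYP-D3(BJ)/def2-SVP. The computed structure carries a bond order of 0.47 for C3-N6 at the transition state and a bond order of 0.52 for C3-O1. The pair of bonds that changes in order shows a bond order of 1.29 for O1-C7 and a bond order of 1.58 for C7-N6.

The two heteroatoms are worth a look as well. Oxygen goes from O1 with a charge of -0.32 e at the reactant end of the path to O1 with a charge of -0.40 e at the transition state. Nitrogen goes from N6 with a charge of -0.31 e at the reactant end of the path to N6 with a charge of -0.24 e at the transition state.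

That leaves your second question, and for it we ask how far the two main bonds have travelled. C3-N6 has covered 48% of the way to its product bond order. C3-O1 has covered 45% of the way to its product bond order. The two forming and breaking bonds have made 47% of their change in bond order on average. As to the look of the transition state, the blind forecast that the transition state would be central holds: this is a central transition state.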